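`CC[N:5]=[N+:4]=[N-:6].c1coc([C:2]#[CH:3])n1>>CC[n:5]1[n:4][n:6][c:2](-c2ncco2)[cH:3]1`

`CC[N:5]=[N+:4]=[N-:6].N#Cc1cccc([C:2]#[CH:3])c1>>CC[n:5]1[n:4][n:6][c:2](-c2cccc(C#N)c2)[cH:3]1`

The two reactions shown share their class: either one, taken from left to right as drawn, is a 1,3-dipolar cycloaddition of an azide to an alkyne.

The oxazol-2-yl member and the 3-cyanophenyl member both have ethyl azide on the left-hand side, with the ethyl group on N5, N4 in the middle of the nitrogen chain and N6 at its end. Beside it stands a terminal alkyne, in which C3 carries the hydrogen and C2 is the inner carbon. The right-hand side of each reaction is one molecule, a five-membered ring of three nitrogen atoms and two carbon atoms. That side has two bonds that the left-hand side lacks, N5-C3 and N6-C2, and these close the ring. No pair of atoms bonded on the left is separated on the right, yet the triple bond C3-C2 and the double bonds N5-N4 and N4-N6 are gone as drawn, and all three stand as ring bonds in the product. The formal charges on N4 and N6 are gone too. The one changed group stands on C2 on both sides, and C2 is an atom whose bonds change. Through C2 the group stands next to C3 on both sides and next to N6 on the right-hand side. In the oxazol-2-yl member it is a five-membered ring with one oxygen and one nitrogen, attached through the carbon between these two. In the 3-cyanophenyl member it is a benzene ring attached through one ring carbon, with the cyano group meta to that carbon, further off from C2.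

Both reaction energies are defined alike: the difference between the separate, relaxed molecules of the two sides, with the left-hand side subtracted; the four numbers rest on the structures optimised at B3LYP-D3(BJ)/def2-SVP; the four reaction energies are electronic energies, computed for the gas phase; a difference of 1.0 kcal/mol or less is too close to call; above that, the lower reaction energy is the more negative or less positive one.

Taken at B3LYP/def2-SVP, the reaction energy is -73.4 kcal/mol in the oxazol-2-yl member's case and -71.6 kcal/mol in the 3-cyanophenyl member's: the oxazol-2-yl member is lower in reaction energy by 1.8 kcal/mol.

The oxazol-2-yl member has a reaction energy of -78.4 kcal/mol at B3LYP-D3(BJ)/def2-SVP, the 3-cyanophenyl member one of -77.2 kcal/mol; the two differ by 1.2 kcal/mol, with the oxazol-2-yl member the lower.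

Subtracting the oxazol-2-yl member's reaction energy from the 3-cyanophenyl member's gives the energy of a formal exchange: the 3-cyanophenyl member's reaction forwards, the oxazol-2-yl member's backwards.

The step from B3LYP/def2-SVP to B3LYP-D3(BJ)/def2-SVP changes the reaction energy of the oxazol-2-yl member by -5.0 kcal/mol and that of the 3-cyanophenyl member by -5.6 kcal/mol; the difference was +1.8 kcal/mol and becomes +1.2 kcal/mol: a change of 0.6 kcal/mol.

The count for this class covers 697 pairs built from 504 reactions: a pair's difference changes by a median of 0.5 kcal/mol, against 6.4 kcal/mol for a reaction energy alone, both as sizes; in eight pairs out of ten the change is 1.0 kcal/mol or less; of 446 pairs with a lower member at B3LYP/def2-SVP, that member is still the lower at B3LYP-D3(BJ)/def2-SVP in 388, the other one in 4, and the call is too close in 54; the pairs counted for the class include this pair.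

On a further pair from this class, take the difference at B3LYP-D3(BJ)/def2-SVP to be its value at B3LYP/def2-SVP: within 1.0 kcal/mol of that value eight times out of ten; in 388 of the 446 ranked pairs the lower member stays the same; for a single reaction energy the median shift is 6.4 kcal/mol: at least twice a difference's 0.5 kcal/mol; agreement between the two settings is counted; the accuracy of either level is a separate matter.

Carried over unchanged, this pair's difference would be off by 0.6 kcal/mol, within the 1.0 kcal/mol allowed; and the oxazol-2-yl member keeps the lower reaction energy from B3LYP/def2-SVP to B3LYP-D3(BJ)/def2-SVP.

How often such an estimate holds was counted on some computed cases of the class; for further cases it may hold less often.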